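`Br[c:3]1o[cH:1][cH:6][cH:7]1.O=C(C(F)(F)F)[CH:8]=[CH2:5]`

Six atoms make up the ring in which the bonds change at the saddle point: C3, C7, C6 and C1 of the furan `Br[c:3]1o[cH:1][cH:6][cH:7]1`, and C8 and C5 of the enone `O=C(C(F)(F)F)[CH:8]=[CH2:5]`. C3 carries the bromine and is joined to the ring oxygen, as is C1. C5 is the methylene end of the alkene, and C8 bears the trifluoroacetyl group. Two bonds form in this step: C3-C5 is a new bond, and C1-C8 is a new bond. Within the furan part, C3-C7 drops to a single bond and C6-C1 drops to a single bond, while C7-C6 rises to a double bond. In the enone, C5-C8 drops to a single bond. The product `O=C(C(F)(F)F)[C@@H:8]1[C@H:1]2O[C@:3](Br)([CH:7]=[CH:6]2)[CH2:5]1` is a bicycle bridged by the oxygen, with bromine on the bridgehead C3 and the trifluoroacetyl group on C8, next to the other bridgehead C1. The transition state is endo, and the enone reacts in its s-cis form.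

The saddle point and the minima on both sides of it were optimised at B3LYP-D3(BJ)/def2-SVP in the gas phase. Every other level enters as a single point on those structures. Two things are open. How high is the barrier at each level? By how much does each level differ from the one that gave the geometries?

As a convention, energies are given in electronic energy at B3LYP-D3(BJ)/def2-SVP in the gas phase, unless something else is named, and a barrier is counted from the separated molecules. For the geometry's own level the calculation finds a 7.7 kcal/mol barrier in electronic energy above the separated molecules at B3LYP-D3(BJ)/def2-SVP in the gas phase. The second level in the series yields a 12.9 kcal/mol barrier in electronic energy above the separated molecules at M06-2X/def2-TZVP//B3LYP-D3(BJ)/def2-SVP in the gas phase. Next comes an 8.1 kcal/mol barrier in electronic energy above the separated molecules at PBE0-D3(BJ)/def2-TZVP//B3LYP-D3(BJ)/def2-SVP in the gas phase. The series of barriers closes with a 15.2 kcal/mol barrier in electronic energy above the separated molecules at ωB97X-D/def2-TZVP//B3LYP-D3(BJ)/def2-SVP in the gas phase.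

What does the step release at the same four levels? The geometry's own level has a reaction energy of -13.4 kcal/mol in electronic energy between the separate, relaxed molecules of the two sides at B3LYP-D3(BJ)/def2-SVP in the gas phase. The single points then give a reaction energy of -13.6 kcal/mol in electronic energy between the separate, relaxed molecules of the two sides at M06-2X/def2-TZVP//B3LYP-D3(BJ)/def2-SVP in the gas phase. The third entry is a reaction energy of -18.1 kcal/mol in electronic energy between the separate, relaxed molecules of the two sides at PBE0-D3(BJ)/def2-TZVP//B3LYP-D3(BJ)/def2-SVP in the gas phase. The fourth is a reaction energy of -13.8 kcal/mol in electronic energy between the separate, relaxed molecules of the two sides at ωB97X-D/def2-TZVP//B3LYP-D3(BJ)/def2-SVP in the gas phase.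

There remain the shifts of the barrier against the geometry's own level, taken in the same order. Going from B3LYP-D3(BJ)/def2-SVP to M06-2X/def2-TZVP//B3LYP-D3(BJ)/def2-SVP, in electronic energy in the gas phase, raises the barrier, counted from the separated molecules, by 5.2 kcal/mol. Going from B3LYP-D3(BJ)/def2-SVP to PBE0-D3(BJ)/def2-TZVP//B3LYP-D3(BJ)/def2-SVP, in electronic energy in the gas phase, moves the barrier, counted from the separated molecules, by 0.4 kcal/mol, which counts as about the same. Going from B3LYP-D3(BJ)/def2-SVP to ωB97X-D/def2-TZVP//B3LYP-D3(BJ)/def2-SVP, in electronic energy in the gas phase, raises the barrier, counted from the separated molecules, by 7.5 kcal/mol.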